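Start with the bonds that have to be made and broken, and read them off the drawing yourself: `CC(=O)/[CH:1]=[N+:4](/C)[O-:7].C[C:9](C)=[CH:5]C(F)F>>CC(=O)[C@H:1]1[N:4](C)[O:7][C:9](C)(C)[C@H:5]1C(F)F`. Two bonds form, C1-C5 and O7-C9. Nothing in the drawing comes apart altogether, but C1-N4 drops to a single bond and C5-C9 drops to a single bond. On the left, N4 carries a formal positive charge and O7 a formal negative charge; on the right, both atoms are neutral.

The step drawn here, read from left to right, is a 1,3-dipolar cycloaddition of a nitrone to an alkene.

Now walk round the partners with me. In the left-hand molecule, C1 carries one hydrogen and a carbonyl group with its methyl, N4 carries a methyl group, and O7 is bonded to N4 alone. In the alkene, C9 carries two methyl groups, and C5 carries one hydrogen and the difluoromethyl group. So what do you get when the two new bonds close? C1 ends up joined to N4 and to C5, C5 to C9, C9 to O7, and O7 to N4: a ring of five atoms. In the product as drawn, C1 and C5 are both stereocentres. The transition state on this path is exo, and s-cis at the carbonyl group on C1.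

You need two conventions for the path. What follows is electronic energy at B3LYP-D3(BJ)/def2-SVP in the gas phase, with each barrier counted from the complex of the two partners, wherever nothing else is named. Charges are IAO charges and bond orders are Wiberg bond orders in the IAO basis.

Keep your eye on C1 and C5, and on O7 and C9: once 3% of the stretch of the path in which the bonds change lies behind, the electronic energy at B3LYP-D3(BJ)/def2-SVP in the gas phase has come to 7.9 kcal/mol above the complex of the two partners; C1-C5 measures 2.81 Å (bond order 0.05), O7-C9 measures 2.49 Å (0.06).

Where on the way does the transition state lie? The transition state comes at 52% of the stretch of the path in which the bonds change.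

How high does it stand? You are looking at a barrier that comes to 18.3 kcal/mol in electronic energy above the complex of the two partners at B3LYP-D3(BJ)/def2-SVP in the gas phase. Beside it stands a barrier that comes to 21.4 kcal/mol in electronic energy above the complex of the two partners at ωB97M-V/def2-TZVP//B3LYP-D3(BJ)/def2-SVP in the gas phase.

Is this transition state early or late? At the transition state the two forming bonds stand, on average, at 39% of their change in bond order; under 40% counts as early and over 60% as late, so it is early; the per cent of the stretch measures something else, the place on the way. Along the path the bonds change in one stage.

Now go back to C1 and C5, and to O7 and C9: once 96% of the stretch of the path in which the bonds change lies behind, the electronic energy at B3LYP-D3(BJ)/def2-SVP in the gas phase has come to 6.9 kcal/mol below the complex of the two partners; C1-C5 measures 1.70 Å (bond order 0.88), O7-C9 measures 1.57 Å (0.84). From the point at 96% of that stretch the energy has 14.7 kcal/mol yet to fall to the minimum at the product end of the path. The step comes out with a reaction energy of -21.6 kcal/mol in electronic energy between the minima at the two ends of the path at B3LYP-D3(BJ)/def2-SVP in the gas phase.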